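Start with the bonds that have to be made and broken in this step: `[CH:1]#[N+:4][O-:9].C[CH:2]=[S:6]>>C[C@@H:2]1[O:9][N:4]=[CH:1][S:6]1`. The step drawn here, read from left to right, is a 1,3-dipolar cycloaddition of a nitrile oxide to a thiocarbonyl group. You have two new bonds to find on the right: C1-S6 and O9-C2. And what breaks? No pair of atoms bonded on the left stands apart on the right. Look at the multiple bonds: C1-N4 drops to a double bond, and S6-C2 drops to a single bond. What are the molecules? On the left stands the nitrile oxide `[CH:1]#[N+:4][O-:9]`, with a hydrogen on C1, a formal positive charge on N4 and a formal negative charge on O9. Its partner is the thiocarbonyl compound `C[CH:2]=[S:6]`, whose C2 bears a hydrogen and a methyl group. And on the right? One uncharged molecule, `C[C@@H:2]1[O:9][N:4]=[CH:1][S:6]1`, a five-membered ring running C2, O9, N4, C1, S6 and back to C2. You will see that C2 is now a stereocentre, drawn with one configuration.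

The comparison is of electronic energies in the gas phase; both levels are run on one set of geometries, from B3LYP-D3(BJ)/def2-SVP; by reaction energy is meant the difference between the separate, relaxed molecules of the two sides. For this step the calculation gives a reaction energy of -46.8 kcal/mol at M06-2X/def2-TZVP and of -48.6 kcal/mol at ωB97M-V/def2-TZVP, a shift of -1.8 kcal/mol. Over 71 counted steps of this class, the same change of level shifts the reaction energy by -3.2 kcal/mol in the median, by -4.5 kcal/mol to -2.2 kcal/mol in eight of ten; among those counted, this step lies over that span. For a further step of this class, take 3.2 kcal/mol off its reaction energy at M06-2X/def2-TZVP to estimate the one at ωB97M-V/def2-TZVP; the margin is 1.3 kcal/mol (how far the span above reaches from its median); such a margin covers the move from one level to the other and says nothing of the error left at the second. This step by the rule: -46.8 kcal/mol less 3.2 kcal/mol comes to -50.0 kcal/mol; at ωB97M-V/def2-TZVP the calculation gives -48.6 kcal/mol; the difference, 1.4 kcal/mol, is outside the margin.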